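Student: In `N[C:5](O)=[O:1].C[CH:8]=[C:3](O)O>>C[CH:8]1[O:1][C:5](N)(O)[C:3]1(O)O`, what has to happen at C3-C5, C8-O1, C3-C8 and C5-O1, and what barrier does that take?

Tutor: The class of this step gathers steps that start from two molecules, drawn from a public data set and recomputed alike, in each of which, as here, a carbon-carbon bond forms, a carbon-oxygen bond forms, a carbon-carbon double bond becomes a single bond and a carbon-oxygen double bond becomes a single bond. Membership goes by the changing bonds and by which of them share an atom, not by what else the molecules bear; the largest member has 10 non-hydrogen atoms. One molecule is carbamic acid, `N[C:5](O)=[O:1]`: C5 carries an amino group and a hydroxyl group and is double-bonded to O1. The other, `C[CH:8]=[C:3](O)O`, is an alkene with its double bond between C3 and C8; C3 carries two hydroxyl groups, and C8 carries a methyl group and one hydrogen. Two bonds have to be made. C3-C5 forms between the hydroxyl-bearing alkene carbon and the carbonyl carbon of the acid. C8-O1 forms between the methyl-bearing alkene carbon and the carbonyl oxygen. Neither double bond breaks outright: C3-C8 drops to a single bond, and C5-O1 drops to a single bond. At the saddle point the reacting atoms C3, C5, O1 and C8 make a ring of four atoms. The product, `C[CH:8]1[O:1][C:5](N)(O)[C:3]1(O)O`, is an oxetane: O1 stands between C5 and C8 in a drawn ring of four atoms, and C3, C5 and C8 are now all saturated ring carbons.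

Electronic energies in the gas phase, barriers from the separated molecules; both levels on geometries from B3LYP-D3(BJ)/def2-SVP. +3.1 kcal/mol: by so much this step's barrier moves from B3LYP-D3(BJ)/def2-SVP, 63.9 kcal/mol, to ωB97M-V/def2-TZVP, 67.0 kcal/mol. In its class, 193 steps computed alike, the same change comes to +1.0 kcal/mol in the median and to between -0.5 kcal/mol and +3.1 kcal/mol in eight of ten: this step lies at the upper edge of that span. Here the allowance outweighs the class's median move, +1.0 kcal/mol; for a next step computed alike expect the barrier at ωB97M-V/def2-TZVP within 2.1 kcal/mol of its barrier at B3LYP-D3(BJ)/def2-SVP plus the class's median: of the steps counted, eight of ten or more bear that out. Taken as it is, this step's barrier at B3LYP-D3(BJ)/def2-SVP misses the one at ωB97M-V/def2-TZVP by 3.1 kcal/mol; the class's median added gives a sum of 64.9 kcal/mol, 2.1 kcal/mol away: within the allowance. This step belongs to the 193 steps counted.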